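How high is the barrier of this step, and how far does its number differ from one level to another?

Take the drawing first, and read the groups around the reacting atoms: `C/[C:1]([N:8]=[N+:7]=[N-:2])=[N:9]\c1ccc(-c2c(F)c(F)c(F)c(F)c2F)cc1>>C[c:1]1[n:8][n:7][n:2][n:9]1-c1ccc(-c2c(F)c(F)c(F)c(F)c2F)cc1`. C1 carries a methyl group, is double-bonded to N9, and holds the azide chain through N8, with N7 in the middle and N2 at the free end. N7 bears a formal positive charge and N2 a formal negative one. On N9 sits the aryl group, a phenyl ring with a pentafluorophenyl ring at its para position. In the product, the methyl group is still on C1 and the aryl group is still on N9. Comparing the two sides, one bond forms, N9-N2, and the product has a five-membered ring of C1, N8, N7, N2 and N9. In the same step, N9-C1 and N8-N7 drop to single bonds and C1-N8 rises to a double bond.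

The step drawn here, read from left to right, is an azide-tetrazole ring closure.

The saddle point and the minima on both sides were optimised at B3LYP-D3(BJ)/def2-SVP, and every other level is a single point on those geometries. That leaves three open questions. How high is the saddle point? What does each of the other levels give for it? And how far does each one lie from the level of the geometry?

Throughout, barriers are counted from the minimum at the reactant end of the path; unless something else is named they are given in electronic energy, in the gas phase, at B3LYP-D3(BJ)/def2-SVP. For the step as drawn, the calculation has a 14.5 kcal/mol barrier in electronic energy above the minimum at the reactant end of the path at B3LYP-D3(BJ)/def2-SVP in the gas phase. The first single point brings a 13.2 kcal/mol barrier in electronic energy above the minimum at the reactant end of the path at B3LYP/6-31G(d)//B3LYP-D3(BJ)/def2-SVP in the gas phase. The second one yields a 15.1 kcal/mol barrier in electronic energy above the minimum at the reactant end of the path at PBE0-D3(BJ)/def2-SVP//B3LYP-D3(BJ)/def2-SVP in the gas phase. The third one comes to a 15.8 kcal/mol barrier in electronic energy above the minimum at the reactant end of the path at M06-2X/6-31G(d)//B3LYP-D3(BJ)/def2-SVP in the gas phase. The fourth one, with a new basis set, stands at a 17.0 kcal/mol barrier in electronic energy above the minimum at the reactant end of the path at M06-2X/6-311+G(d,p)//B3LYP-D3(BJ)/def2-SVP in the gas phase.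

Now the other end of the path, the tetrazole product. Its energy against the reactant is a reaction energy of -10.8 kcal/mol in electronic energy between the minima at the two ends of the path at B3LYP-D3(BJ)/def2-SVP in the gas phase. The first single point has a reaction energy of -13.3 kcal/mol in electronic energy between the minima at the two ends of the path at B3LYP/6-31G(d)//B3LYP-D3(BJ)/def2-SVP in the gas phase. The second one has a reaction energy of -15.3 kcal/mol in electronic energy between the minima at the two ends of the path at PBE0-D3(BJ)/def2-SVP//B3LYP-D3(BJ)/def2-SVP in the gas phase. The third one brings a reaction energy of -18.2 kcal/mol in electronic energy between the minima at the two ends of the path at M06-2X/6-31G(d)//B3LYP-D3(BJ)/def2-SVP in the gas phase. The fourth one yields a reaction energy of -14.9 kcal/mol in electronic energy between the minima at the two ends of the path at M06-2X/6-311+G(d,p)//B3LYP-D3(BJ)/def2-SVP in the gas phase.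

That brings us to your second question, the shifts in the barrier, taken in the same sequence of levels. For the first single point, in electronic energy in the gas phase, the change from B3LYP-D3(BJ)/def2-SVP to B3LYP/6-31G(d)//B3LYP-D3(BJ)/def2-SVP lowers the barrier, counted from the minimum at the reactant end of the path, by 1.3 kcal/mol. For the second, in electronic energy in the gas phase, the change from B3LYP-D3(BJ)/def2-SVP to PBE0-D3(BJ)/def2-SVP//B3LYP-D3(BJ)/def2-SVP moves the barrier, counted from the minimum at the reactant end of the path, by 0.6 kcal/mol, which counts as about the same. For the third, in electronic energy in the gas phase, the change from B3LYP-D3(BJ)/def2-SVP to M06-2X/6-31G(d)//B3LYP-D3(BJ)/def2-SVP raises the barrier, counted from the minimum at the reactant end of the path, by 1.3 kcal/mol. Finally, in electronic energy in the gas phase, the change from B3LYP-D3(BJ)/def2-SVP to M06-2X/6-311+G(d,p)//B3LYP-D3(BJ)/def2-SVP raises the barrier, counted from the minimum at the reactant end of the path, by 2.5 kcal/mol.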